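The forecaster saw the two drawn structures, the list of bonds that change, and the level and medium of the calculation; it saw no energy, no optimised geometry and no frequency. The reactant is `[C-:8]#[N+:1][c:3]1cccc([N+](=O)[O-])c1`, a benzene ring that carries an isocyanide group and, in the meta position to it, a nitro group. The ring carbon C3 is joined to the nitrogen N1, which bears a formal positive charge, and N1 is triply bonded to the terminal carbon C8, which bears a formal negative charge. The product is `[N:1]#[C:8][c:3]1cccc([N+](=O)[O-])c1`, where the same two-atom unit is attached the other way round: C3 is now joined to C8, and N1 is the terminal atom. The triple bond is drawn on both sides. In the labelled reaction `O=[N+]([O-])c1ccc[c:3]([N+:1]#[C-:8])c1>>O=[N+]([O-])c1ccc[c:3]([C:8]#[N:1])c1` the bond C3-C8 forms and the bond C3-N1 breaks. Nothing else in the drawing is altered, and the nitro group stays where it is.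

From these structures the forecaster reasoned that the ring migrates from nitrogen to carbon in a unimolecular shift. It pictured a bridged arrangement in which C3 would be partly bonded to both N1 and C8. The forecaster thought that the nitrogen-carbon unit itself would hardly change, since the triple bond should persist. Both changing bonds were expected to be stretched at the saddle point, and C3 should stand at roughly equal distance from its two partners. On the nitro group, the forecaster argued that a meta substituent could act only inductively on the migrating carbon. It reasoned that the two inductive effects it could name would roughly cancel, so the barrier should lie close to that of the parent aryl compound. The forecaster assumed that aryl migration would cost somewhat less than alkyl migration, because the ring's pi system could interact with the cyclic arrangement. On the position of the saddle point, the forecaster thought that the release of energy would push it toward the reactant side, but it judged that the bridged geometry would be genuinely intermediate, and its guess was central.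

The geometry comes before the energies. The breaking bond starts out with C3-N1 at 1.38 Å at the reactant end of the path, and the optimised saddle point has C3-N1 at 1.77 Å at the transition state. For this distance, the forecast of 1.85 Å for C3-N1 was 0.08 Å too long, which counts as a hit. The forming bond is found with C3-C8 at 1.64 Å, on its way to C3-C8 at 1.44 Å at the product end of the path. The blind forecast of 1.95 Å for C3-C8 at the transition state was 0.31 Å too long. The saddle point is characterised by a single imaginary frequency of 399i cm-1. Within that motion, of the stretching of the two forming and breaking bonds in the imaginary mode, C3-N1 makes up 77%.

The next question is what the passage costs. As a convention for the energies, barriers are counted from the minimum at the reactant end of the path; unless something else is named they are given in electronic energy, in the gas phase, at ωB97X-D/def2-TZVP//B3LYP-D3(BJ)/def2-SVP. The two minima are separated by a reaction energy in electronic energy between the minima at the two ends of the path at ωB97X-D/def2-TZVP//B3LYP-D3(BJ)/def2-SVP in the gas phase that comes to -20.0 kcal/mol. The climb to the bridged structure is a barrier in electronic energy above the minimum at the reactant end of the path at ωB97X-D/def2-TZVP//B3LYP-D3(BJ)/def2-SVP in the gas phase that comes to 39.1 kcal/mol. Set against this number, the blind forecast of 33.0 kcal/mol for the barrier in electronic energy above the minimum at the reactant end of the path at ωB97X-D/def2-TZVP//B3LYP-D3(BJ)/def2-SVP in the gas phase was 6.1 kcal/mol too low.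

There remains the question of where on the path the saddle point stands, which is asked of the bond orders. Here the bond orders are of Wiberg's kind, in the IAO basis and the charges are IAO charges, at B3LYP-D3(BJ)/def2-SVP. The calculation assigns the bridged structure a C3-C8 bond order of 0.68 at the transition state and a C3-N1 bond order of 0.46. Expressed as progress, C3-C8 has made 61% of its change in bond order, and C3-N1 has made 58% of its change in bond order. On average the two forming and breaking bonds stand at 60% of their change in bond order. As to the course of the whole path, along the path the bonds change in one stage. Concerning the position, the blind forecast that the transition state would be central holds: this is a central transition state.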